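`O=[c:8]1[o:3][c:2](-c2cccc(-c3cc(F)cc(F)c3)c2)[n:5][s:6]1`

I start with what hangs on the ring. The heterocycle is five-membered and holds C2, O3, N5, S6 and C8. C2 carries the aryl group, a benzene ring with a second ring in its meta position, and that outer ring bears two fluorines, each meta to the biaryl bond. C8 carries the exocyclic carbonyl oxygen and stands between O3 and S6. N5 has C2 on one side and S6 on the other, and neither N5 nor S6 has a substituent of its own.

The reaction as drawn is `O=[c:8]1[o:3][c:2](-c2cccc(-c3cc(F)cc(F)c3)c2)[n:5][s:6]1>>O=[C:8]=[O:3].Fc1cc(F)cc(-c2cccc([C:2]#[N+:5][S-:6])c2)c1`.

Reading across the arrow, the ring is gone. C8 leaves with O3 and its carbonyl oxygen as carbon dioxide, and the other product keeps C2, N5 and S6 on the aryl group as a nitrile sulfide. Two ring bonds have to break for that, C2-O3 and S6-C8, and they break in the same step. The bond between nitrogen and sulfur stays: it is there on both sides.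

Now the bookkeeping at each carbon. C8 starts with a double bond to its carbonyl oxygen and single bonds to O3 and S6. With S6 gone, C8-O3 rises to a double bond, and this carbon has two double bonds to oxygen. C2 starts with the aryl group, a single bond to O3 and a double bond to N5. With O3 gone, C2-N5 becomes a triple bond. N5 then bears a formal plus charge as drawn, and S6, held by nitrogen alone, has a formal minus charge. The reactant is drawn with no formal charges, and carbon dioxide has none either. The aryl group comes through unchanged, with both fluorines in their places on the outer ring. What remains is how high the barrier to this step is.

Each number in a solvent rests on single points at the gas-phase geometries, in electronic energy at B3LYP-D3(BJ)/def2-SVP, and is set against the gas phase; the barrier is counted from the minimum at the reactant end of the path; up to 0.5 kcal/mol counts as about the same. For this step the calculation finds a barrier of 34.0 kcal/mol in the gas phase. Acetonitrile lowers the barrier by 1.2 kcal/mol in the conductor-like model and lowers it by 1.6 kcal/mol in SMD. Toluene lowers the barrier by 0.6 kcal/mol in the conductor-like model and lowers it by 0.9 kcal/mol in SMD. In the conductor-like model the barrier comes out 0.6 kcal/mol lower in acetonitrile than in toluene. The charges are IAO charges. The labelled atoms are C2, O3, N5, S6 and C8, the atoms of the ring as drawn in the reactant: C2-O3 and S6-C8 break, C8-O3 rises to a double bond and C2-N5 becomes a triple bond. Signs aside, the labelled atoms bear 0.21 e less charge at the transition state than at the reactant end of the path. Of every 100 steps computed alike whose labelled atoms bear over 0.10 e less charge, signs aside, at the transition state, acetonitrile in the conductor-like model lowers the barrier in 31, leaves it about the same in 35 and raises it in 34: this step is one of the 31 with the lower barrier; in SMD acetonitrile lowers this step's barrier. On the same geometries the more reliable ωB97M-V/def2-TZVP gives this step a gas-phase barrier of 41.8 kcal/mol.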